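`O=[C:9]1[CH2:2][CH:5]=[CH:3][C@H:6](c2ccccc2Cl)[O:7]1>>O=[C:9]=[O:7].Clc1ccccc1/[CH:6]=[CH:3]/[CH:5]=[CH2:2]`

`O=[C:9]1[CH2:2][CH:5]=[CH:3][C@H:6](C2CCCC2)[O:7]1>>O=[C:9]=[O:7].C1CCC(/[CH:6]=[CH:3]/[CH:5]=[CH2:2])C1`

Taken from left to right as drawn, the one reaction is a retro-hetero-Diels-Alder loss of carbon dioxide from a 3,6-dihydro-2-pyranone to a diene and so is the other.

The 2-chlorophenyl member and the cyclopentyl member share one ring on the left-hand side: six atoms, running C9, C2, C5, C3, C6, O7 and back to C9, with a carbonyl oxygen on C9, a methylene at C2 and a double bond between C5 and C3. On the right-hand side of each reaction that ring is gone, and two molecules stand in its place: carbon dioxide, built from C9, O7 and the carbonyl oxygen, and an open four-carbon diene running C2, C5, C3, C6. Two bonds break, C2-C9 and C6-O7. C2-C5 rises to a double bond, C3-C6 rises to a double bond, O7-C9 rises to a double bond, and C5-C3 drops to a single bond. The one group that is changed stands on C6: in the 2-chlorophenyl member a benzene ring with chlorine on the carbon next to its point of attachment, in the cyclopentyl member a saturated five-membered carbon ring. It sits directly on an atom whose bonds change: on the left-hand side on the ring carbon bound to O7, on the right-hand side on the end carbon of the diene.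

Only the medium changes; the reaction energies stay electronic and at B3LYP-D3(BJ)/def2-SVP; for both members the reaction energy is taken between the separate, relaxed molecules of the two sides, right-hand side less left-hand side; which member has the lower, that is the more negative, reaction energy is said only for differences above 1.0 kcal/mol; reactants and products keep their gas-phase structures, and the solvent model is applied to these in a single-point calculation.

Taken in the gas phase, the reaction energy is -2.2 kcal/mol in the 2-chlorophenyl member's case and 3.7 kcal/mol in the cyclopentyl member's, so that the 2-chlorophenyl member lies 5.9 kcal/mol lower.

The 2-chlorophenyl member's reaction energy in a conductor-like polarizable continuum model of acetonitrile amounts to 0.2 kcal/mol, the cyclopentyl member's to 6.7 kcal/mol: the 2-chlorophenyl member is lower in reaction energy by 6.5 kcal/mol.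

Run the cyclopentyl member's reaction forwards and the 2-chlorophenyl member's backwards, on paper: the energy of that exchange is the cyclopentyl member's reaction energy less the 2-chlorophenyl member's.

On going from the gas phase to the conductor-like model of acetonitrile the reaction energy of the 2-chlorophenyl member shifts by +2.4 kcal/mol, the one of the cyclopentyl member by +3.0 kcal/mol; the difference reads +5.9 kcal/mol in the gas phase and +6.5 kcal/mol in the conductor-like model of acetonitrile and so changes by 0.6 kcal/mol.

From 247 reactions of this class 300 pairs were formed and counted: one reaction energy shifts by 3.2 kcal/mol and a pair's difference by 0.5 kcal/mol (median sizes); in eight pairs out of ten the difference changes by 1.0 kcal/mol at most; a lower member can be named in the gas phase in 215 pairs: in the conductor-like model of acetonitrile the same member is lower in 198, the other in 1, and the call is too close in 16; this pair was itself counted.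

For a pair of the class that was not counted, the difference in the conductor-like model of acetonitrile can be put equal to the one in the gas phase, a rule that is off by 1.0 kcal/mol or less eight times out of ten; in 198 of the 215 ranked pairs the lower member stays the same; for a single reaction energy the median shift is 3.2 kcal/mol, two times the difference's 0.5 kcal/mol or more; the 1.0 kcal/mol reflects how the differences scatter, not how accurate the continuum model is.

In this pair the difference changes by 0.6 kcal/mol, within the rule's 1.0 kcal/mol; the 2-chlorophenyl member stays the lower member, in the gas phase and in the conductor-like model of acetonitrile.

How often such an estimate holds was counted on some computed cases of the class; for further cases it may hold less often.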